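What exactly is "the barrier" of `O=C1CC[N+:9](=[CH2:2])[N-:6]1.C/[N:5]=[CH:3]/CC(F)(F)F>>C[N:5]1[CH2:2][N:9]2CCC(=O)[N:6]2[C@@H:3]1CC(F)(F)F`, when I keep seeing one saddle point quoted with several different numbers?

Start with the bonds. C2-N5 forms and N6-C3 forms, and these are the two new bonds. C2-N9 drops to a single bond, and N5-C3 drops to a single bond. Now look at where those atoms sit in the drawing. C2 is the methylene end on the positively charged N9. N6 carries the negative charge, and it stands beside N9 in its ring. N5 is the imine nitrogen with the methyl group, and C3 is the imine carbon, whose chain ends in the trifluoromethyl group. So C2 joins the imine nitrogen, N6 joins the imine carbon, and a new ring closes through N5, C2, N9, N6 and C3.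

The step drawn here, read from left to right, is a 1,3-dipolar cycloaddition of an azomethine imine to an imine.

The transition state on this path is exo.

Your question now splits into three smaller ones. From which starting point is the climb counted? How far does the number move when the same structures are taken at another level? What does a surrounding medium do to it? We need a convention to begin with.

What follows is electronic energy at ωB97M-V/def2-TZVP on geometries from B3LYP-D3(BJ)/def2-SVP in the gas phase, with each barrier counted from the separated molecules, wherever nothing else is named. On that footing the step has a barrier that comes to 11.8 kcal/mol in electronic energy above the separated molecules at ωB97M-V/def2-TZVP//B3LYP-D3(BJ)/def2-SVP in the gas phase.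

Take the starting point next. The separated molecules are one zero. With the other zero, the same saddle point has a barrier that comes to 21.0 kcal/mol in electronic energy above the complex of the two partners at ωB97M-V/def2-TZVP//B3LYP-D3(BJ)/def2-SVP in the gas phase.

The distance between the two zeros can also be read at the level that produced the geometries. Counted from the complex of the two partners the barrier in electronic energy at B3LYP-D3(BJ)/def2-SVP in the gas phase is 11.8 kcal/mol higher than counted from the separated molecules. Keep basis-set superposition in mind: with a double-zeta basis, partners that sit close use each other's basis functions, so the complex and the saddle point both come out a few kcal/mol too low relative to the separated molecules.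

Now return to the separated molecules and keep the structures untouched. What does each level make of them?

One set of structures, the saddle point and the minima on both sides as optimised at B3LYP-D3(BJ)/def2-SVP, gives a barrier in electronic energy above the separated molecules in the gas phase of 7.9 kcal/mol at B3LYP-D3(BJ)/def2-SVP, 13.5 kcal/mol at B3LYP-D3(BJ)/def2-TZVP, 10.4 kcal/mol at M06-2X/6-311+G(d,p), 11.4 kcal/mol at ωB97X-D/6-311+G(d,p) and 11.8 kcal/mol at ωB97M-V/def2-TZVP.

Each of these can be set against the level that made the geometries. Taking them in turn, from B3LYP-D3(BJ)/def2-SVP to B3LYP-D3(BJ)/def2-TZVP//B3LYP-D3(BJ)/def2-SVP the barrier, counted from the separated molecules, rises by 5.6 kcal/mol; both barriers are in electronic energy in the gas phase. Next, from B3LYP-D3(BJ)/def2-SVP to M06-2X/6-311+G(d,p)//B3LYP-D3(BJ)/def2-SVP the barrier, counted from the separated molecules, rises by 2.5 kcal/mol; both barriers are in electronic energy in the gas phase. Then, from B3LYP-D3(BJ)/def2-SVP to ωB97X-D/6-311+G(d,p)//B3LYP-D3(BJ)/def2-SVP the barrier, counted from the separated molecules, rises by 3.5 kcal/mol; both barriers are in electronic energy in the gas phase.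

Last comes the surrounding medium. What happens to the count once a continuum surrounds the molecules? The calculation has two models for each of two solvents. For the first solvent, the barrier, counted from the separated molecules, rises by 4.9 kcal/mol on the way from the gas phase into a conductor-like polarizable continuum model of acetonitrile, at B3LYP-D3(BJ)/def2-SVP, in electronic energy, and the barrier, counted from the separated molecules, rises by 3.5 kcal/mol on the way from the gas phase into the SMD (solvation model based on density) continuum model of acetonitrile, at B3LYP-D3(BJ)/def2-SVP, in electronic energy. For the second, the barrier, counted from the separated molecules, rises by 2.5 kcal/mol on the way from the gas phase into a conductor-like polarizable continuum model of toluene, at B3LYP-D3(BJ)/def2-SVP, in electronic energy, and the barrier, counted from the separated molecules, rises by 1.5 kcal/mol on the way from the gas phase into the SMD (solvation model based on density) continuum model of toluene, at B3LYP-D3(BJ)/def2-SVP, in electronic energy.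

All of that concerns the climb. Where does the step lead?

The path ends with a reaction energy of -24.7 kcal/mol in electronic energy between the minima at the two ends of the path at ωB97M-V/def2-TZVP//B3LYP-D3(BJ)/def2-SVP in the gas phase. The step has a reaction energy of -21.1 kcal/mol in electronic energy between the minima at the two ends of the path at B3LYP-D3(BJ)/def2-SVP in the gas phase.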